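The bonds to account for in `COC(=O)[c:7]1nc[cH:3][n:8][n:9]1.Fc1ccc([C:2]#[CH:4])cc1>>COC(=O)[c:7]1nc[cH:3][c:2](-c2ccc(F)cc2)[cH:4]1.[N:8]#[N:9]` are C7-C4 and C3-C2, which form, and C7-N9 and N8-C3, which break. As drawn, the six-membered ring of `COC(=O)[c:7]1nc[cH:3][n:8][n:9]1` carries the ester group on C7, and the alkyne `[CH:4]#[C:2]c1ccc(F)cc1` carries the fluorophenyl group on C2 and a hydrogen on its other end, C4. C7 and C3 are opposite ring atoms, so the two alkyne carbons bridge them. N8 and N9, bonded to each other, leave as `N#N`, and the atoms that stay make up the new six-membered ring of `COC(=O)c1cc(-c2ccc(F)cc2)ccn1`. As drawn, from left to right, this step is a Diels-Alder reaction of a triazine or pyridazine with an alkyne in which dinitrogen leaves in the same kinetic step. From the saddle point the path followed at this level leads down to the aromatic ring and dinitrogen and passes the bicyclic adduct's geometry without stopping at a minimum.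

The saddle point and the minima on both sides were optimised at B3LYP-D3(BJ)/def2-SVP, and each other level in this case is a single point on those geometries. How high is the saddle point above the two separated molecules? What is the reaction energy of the whole step? How far do these two numbers differ from one level to the next? Unless something else is named, barriers are counted from the separated molecules and given in electronic energy, in the gas phase, at B3LYP-D3(BJ)/def2-SVP.

For the saddle point, the calculation gives a barrier of 17.6 kcal/mol in electronic energy above the separated molecules at B3LYP-D3(BJ)/def2-SVP in the gas phase. The step as a whole comes with a reaction energy of -104.0 kcal/mol in electronic energy between the separate, relaxed molecules of the two sides at B3LYP-D3(BJ)/def2-SVP in the gas phase.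

The next level keeps the basis set and leaves out the dispersion term. Its single point yields a barrier of 27.2 kcal/mol in electronic energy above the separated molecules at B3LYP/def2-SVP//B3LYP-D3(BJ)/def2-SVP in the gas phase. For the step as a whole, this level's counterpart is a reaction energy of -100.0 kcal/mol in electronic energy between the separate, relaxed molecules of the two sides at B3LYP/def2-SVP//B3LYP-D3(BJ)/def2-SVP in the gas phase. At B3LYP-D3(BJ)/def2-SVP, in electronic energy, the D3(BJ) dispersion term lowers the barrier, counted from the separated molecules, by 9.6 kcal/mol.

The remaining level restores the dispersion term and changes the basis set. Here the saddle point comes out with a barrier of 16.3 kcal/mol in electronic energy above the separated molecules at B3LYP-D3(BJ)/6-31G(d)//B3LYP-D3(BJ)/def2-SVP in the gas phase. The step as a whole stands at a reaction energy of -104.4 kcal/mol in electronic energy between the separate, relaxed molecules of the two sides at B3LYP-D3(BJ)/6-31G(d)//B3LYP-D3(BJ)/def2-SVP in the gas phase. With B3LYP-D3(BJ)/def2-SVP as the reference, B3LYP-D3(BJ)/6-31G(d)//B3LYP-D3(BJ)/def2-SVP gives a barrier, counted from the separated molecules, that is 1.3 kcal/mol lower, in electronic energy in the gas phase.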